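Two bonds carry the change in `C=[C:7]([CH:8]=O)/[C:4](C)=[CH:1]/O>>C=[C:7]=[C:4](C)[C@@H:1](O)[CH:8]=O`: C1-C8 forms and C7-C8 breaks. In the reactant `C=[C:7]([CH:8]=O)/[C:4](C)=[CH:1]/O` the formyl carbon C8 hangs on C7, and C7 is joined through C4 to C1, the carbon that bears the hydroxyl group. In the product `C=[C:7]=[C:4](C)[C@@H:1](O)[CH:8]=O` the formyl group stands on C1. As drawn, C4-C1 drops to a single bond. As drawn, C4-C7 rises to a double bond, which leaves C7 as the central carbon of an allene unit. The formyl group thus passes from one end of the chain C7, C4, C1 to the other, and at the saddle point the reacting atoms C1, C4, C7 and C8 form a ring of four atoms.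

The saddle point and the minima on both sides of it were optimised at B3LYP-D3(BJ)/def2-SVP in the gas phase; every other level discussed below is a single point on those geometries. Three questions are then open. How high is the barrier of this shift at the geometry's own level? What does the step cost or return between its two end points? And how far does each number depend on the level at which it is evaluated?

A convention is needed at this point: unless something else is named, an energy here is an electronic energy at B3LYP-D3(BJ)/def2-SVP in the gas phase, and a barrier is counted from the minimum at the reactant end of the path. For the climb to the four-membered saddle point the optimisation level yields a barrier of 69.9 kcal/mol in electronic energy above the minimum at the reactant end of the path at B3LYP-D3(BJ)/def2-SVP in the gas phase. Between the end points of the path it yields a 19.7 kcal/mol reaction energy in electronic energy between the minima at the two ends of the path at B3LYP-D3(BJ)/def2-SVP in the gas phase.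

The nearest variant in name leaves out the dispersion correction, and it returns a barrier of 69.8 kcal/mol in electronic energy above the minimum at the reactant end of the path at B3LYP/def2-SVP//B3LYP-D3(BJ)/def2-SVP in the gas phase. On the size of that term, at B3LYP-D3(BJ)/def2-SVP, in electronic energy, the D3(BJ) dispersion term moves the barrier, counted from the minimum at the reactant end of the path, by 0.1 kcal/mol, which counts as about the same. The reaction energy there is an 18.8 kcal/mol reaction energy in electronic energy between the minima at the two ends of the path at B3LYP/def2-SVP//B3LYP-D3(BJ)/def2-SVP in the gas phase.

Next in the series comes M06-2X/def2-TZVP, which assigns the step a barrier of 65.9 kcal/mol in electronic energy above the minimum at the reactant end of the path at M06-2X/def2-TZVP//B3LYP-D3(BJ)/def2-SVP in the gas phase. Set against the geometry's own level, going from B3LYP-D3(BJ)/def2-SVP to M06-2X/def2-TZVP//B3LYP-D3(BJ)/def2-SVP, in electronic energy in the gas phase, lowers the barrier, counted from the minimum at the reactant end of the path, by 4.0 kcal/mol. For the two minima this level has a 15.5 kcal/mol reaction energy in electronic energy between the minima at the two ends of the path at M06-2X/def2-TZVP//B3LYP-D3(BJ)/def2-SVP in the gas phase.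

The remaining level is ωB97M-V/def2-TZVP, with a barrier of 66.4 kcal/mol in electronic energy above the minimum at the reactant end of the path at ωB97M-V/def2-TZVP//B3LYP-D3(BJ)/def2-SVP in the gas phase. Its value for the end points is a 15.1 kcal/mol reaction energy in electronic energy between the minima at the two ends of the path at ωB97M-V/def2-TZVP//B3LYP-D3(BJ)/def2-SVP in the gas phase. As for the barrier's shift, going from B3LYP-D3(BJ)/def2-SVP to ωB97M-V/def2-TZVP//B3LYP-D3(BJ)/def2-SVP, in electronic energy in the gas phase, lowers the barrier, counted from the minimum at the reactant end of the path, by 3.5 kcal/mol.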